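Bonds to make in `CC(=O)[C:6]#[N+:4][O-:3].C[C:9](c1ncco1)=[O:1]>>CC(=O)[C:6]1=[N:4][O:3][C@@:9](C)(c2ncco2)[O:1]1`: C6-O1 and O3-C9, and the drawing has no atom pair parting completely. The step drawn here, read from left to right, is a 1,3-dipolar cycloaddition of a nitrile oxide to a carbonyl group.

On the left, the nitrile oxide: C6 is triple-bonded to N4, N4 carries the formal plus charge, and O3, singly bonded to N4, carries the formal minus charge. The other substituent on C6 is an acetyl group, attached through its carbonyl carbon. The second molecule is a ketone. Its carbonyl carbon C9 holds O1 by a double bond and also carries a methyl group and an oxazole ring, attached at the ring carbon between the ring nitrogen and the ring oxygen.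

On the right stands one neutral molecule built around a new five-membered ring, running C6, N4, O3, C9, O1 and back to C6. Note for later: C6-N4 is a double bond in this ring, and O1-C9 drops to a single bond. The formal charges on N4 and O3 are gone. C9 now has four single bonds, to O1, O3, the methyl group and the oxazole ring, and is drawn with a defined configuration.

All energies are electronic energies in the gas phase; a reaction energy is the difference between the separate, relaxed molecules of the two sides; only the level of the energy changes: the geometries are those of B3LYP-D3(BJ)/def2-SVP. This step's reaction energy is -28.7 kcal/mol at B3LYP-D3(BJ)/def2-SVP and -37.7 kcal/mol at ωB97M-V/def2-TZVP, a shift of -9.0 kcal/mol. Among the 73 steps counted for this class, the median shift is -7.9 kcal/mol and eight of ten fall between -9.0 kcal/mol and -6.8 kcal/mol; this step is among those counted and lies at the lower end of that span. For a further step of this class, take 7.9 kcal/mol off the value at B3LYP-D3(BJ)/def2-SVP, and the result estimates its reaction energy at ωB97M-V/def2-TZVP, usually to within 1.1 kcal/mol, as far as that span reaches from the median; such a margin covers the move from one level to the other and says nothing of the error left at the second. Worked on this step, -28.7 kcal/mol less 7.9 kcal/mol makes -36.6 kcal/mol; the calculation at ωB97M-V/def2-TZVP has -37.7 kcal/mol, a gap of 1.1 kcal/mol, inside the margin.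

How often such an estimate holds was counted on some computed cases of the class; for further cases it may hold less often.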